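`[Rh+2:2]<-1<-2<-3<-4([O:1]C(=[O:5])C)(<-[cH]5[cH]4[cH]1[cH-]3[cH]25)<-[n:3]1c(nc(C(NCC)=O)c(O)c1O)-c1nccc[cH:6]1>>[Rh+2:2]<-1<-2<-3<-4<-5(<-[cH]6[cH]4[cH]3[cH]1[cH-]26)([c:6]1c(nccc1)-c1nc(C(=O)NCC)c(c([n:3]15)O)O)<-[O:1]=C([OH:5])C`

Start at the far end, at the ethyl group on the amide nitrogen. Follow that amide to its carbonyl carbon, which sits on a pyrimidine ring with two hydroxyl groups. From that ring, N3 reaches Rh2. The ring carbon beside N3 carries a pyridine ring, and on that ring you find C6 with H6. How do you read the marks around the metal? An arrow in the drawing shows a ligand atom that lends electrons to the metal, and neighbouring carbons with arrows are held side-on as one unit. The step is a carbon-hydrogen cleavage at rhodium in which a bound carboxylate takes the hydrogen. What else sits on the metal? In the starting complex Rh2 carries cyclopentadienyl and acetate. The source of the energies and coordinates is OrbMol v2, a neural network potential. It is not drawn, but at the start C6 is in contact with Rh2. As drawn, Rh2-C6 and H6-O5 form, and C6-H6 breaks.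

The forecaster, who saw the drawing, the type of step and a note on the start, and no number, reasoned that the contact between C6 and Rh2 had already paid much of the cost of bringing the carbon-hydrogen bond to the metal, which pointed to a modest barrier from a pre-organized minimum. The positive charge made the metal strongly electrophilic, the forecaster reasoned, and the free acetate oxygen O5 stood well placed to take H6. C6 lay on an electron-poor pyridine ring, which made H6 fairly acidic in the forecaster's view. Against this, the forecaster weighed the two linked rings, which had to become nearly coplanar to close the metallacycle, and the crowded, electron-poor N3 as a weaker donor. For the balance of the step, the forecaster set the new rhodium-aryl bond and the acetic acid kept on O1 against the lost metal-acetate and carbon-hydrogen bonds, and judged the step slightly downhill. The saddle point was pictured as fairly late in metal-carbon bonding, with proton transfer about midway.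

Now turn to the calculation. OrbMol v2 imitates ωB97M-V/def2-TZVPD, and a small network trained at this level on like steps corrected its electronic energies. Electronic energies contain no zero-point energy, while a hydrogen moves in this step. The system bears a single positive charge, with no counterion. The scale is gas-phase electronic energy, from the first minimum. The calculation returns a barrier that comes to 7.5 kcal/mol. The path began from a single starting conformer. The guess for the barrier, 10.0 kcal/mol, came out 2.5 kcal/mol too high. And the overall balance? The end lies 13.9 kcal/mol below the start. For the end minus the start the forecast came to -3.0 kcal/mol, 10.9 kcal/mol too high.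

How far has the carbon come to the metal? At the top of the barrier Rh2-C6 reads 2.22 Å; it is 2.49 Å in the starting form and 2.02 Å in the final form. The guess of 2.17 Å for Rh2-C6 at the transition state came out 0.05 Å too short. And the moving hydrogen? C6-H6 is 1.08 Å in the starting form and 1.26 Å at the top of the barrier. For C6-H6 at the saddle point the forecast was 1.34 Å, 0.08 Å too long. H6-O5 is 1.42 Å at the top of the barrier and 0.98 Å in the final form. What about the acetate oxygen on the metal? Rh2-O1 is 2.06 Å at the top of the barrier, against 2.02 Å in the starting form and 2.14 Å in the final form. Now take the angles. The angle N3-Rh2-C6 is 78° at the top of the barrier and 79° in the final form. At the top of the barrier the angle O1-Rh2-C6 comes to 101°. At the top of the barrier the angle C6-H6-O5 comes to 164°. What does the barrier leave out? Opening the carboxylate chelate comes before this step and is not in the barrier. This is one step of the cycle, from a complex treated as formed.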